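The groups on the reacting atoms are plain to read in `N#CC[C:1]1=[CH:8][C:2](=O)[C@H:4]1C#N>>N#CC/[C:1]([CH:8]=[C:2]=O)=[CH:4]\C#N`. On the left stands a ring of four carbons, C1, C8, C2 and C4, with a double bond between C1 and C8. C2 is a ketone carbon, with its oxygen outside the ring. C4 is the one saturated ring carbon, and it carries a hydrogen and a cyano group. C1 carries a cyanomethyl arm: a methylene with a second cyano group at its end. C8 carries a hydrogen and nothing else. The ketone carbon therefore has the cyano-bearing carbon on one side and the alkene carbon with the hydrogen on the other.

On the right the ring is gone. C2 now holds its oxygen by a double bond and C8 by a double bond, which makes that end of the molecule a ketene. C4 is an alkene carbon, joined to C1 by a double bond and still holding its hydrogen and its cyano group. C1 keeps the cyanomethyl arm and stands between the alkene and the ketene.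

Setting the two sides against each other gives the changes. C2-C4 breaks. C2-C8 rises to a double bond, C1-C4 rises to a double bond, and C8-C1 drops to a single bond. Two curved arrows draw this: the pair of C2-C4 shifts into C1-C4, and the pair of C8-C1 shifts into C2-C8. Nothing comes in and nothing leaves: one molecule goes in, one isomer comes out, and both cyano groups stay as they are.

How high is the barrier to this ring opening?

No structure was relaxed in a solvent: each number there rests on single points at the gas-phase geometries and is set against the gas phase; energies are electronic, at B3LYP-D3(BJ)/def2-SVP, the barrier counted from the minimum at the reactant end of the path; 0.5 kcal/mol or less counts as about the same. The calculation gives the ring opening a barrier of 17.0 kcal/mol in the gas phase. The bond C2-C4 joins the ketone carbon to the carbon that bears the cyano group. The conductor-like model raises the barrier by 1.4 kcal/mol in acetonitrile and raises it by 0.7 kcal/mol in toluene. SMD raises the barrier by 1.9 kcal/mol in acetonitrile and raises it by 1.2 kcal/mol in toluene. Which of the two continuum models is used, the conductor-like one or SMD, moves the barrier by no more than 0.5 kcal/mol for either solvent. Charges are IAO charges. The labelled atoms are the carbons C1, C2, C4 and C8 of the drawn ring, and at them C2-C4 breaks, C2-C8 and C1-C4 rise to double bonds, and C8-C1 drops to a single bond. Signs aside, the labelled atoms bear 0.23 e more charge at the transition state than at the reactant end of the path. Take 100 steps computed alike whose labelled atoms bear over 0.10 e more charge, signs aside, at the transition state: acetonitrile in the conductor-like model lowers the barrier in 64 of them, leaves it about the same in 20 and raises it in 16; this step is among the 16 with the higher barrier; in SMD acetonitrile raises this step's barrier.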